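`CC[C:3]#[N+:9][CH-:5][C:4](C(F)(F)F)=[CH2:7]`

Notes to self on this step. One bond has to be made, C3-C7, and nothing is drawn as breaking: `CC[C:3]#[N+:9][CH-:5][C:4](C(F)(F)F)=[CH2:7]>>CC[C:3]1=[N:9][CH:5]=[C:4](C(F)(F)F)[CH2:7]1`.

Left side: C3 carries the ethyl group and is triply bonded to N9, which has the formal plus charge. N9 is joined to C5, which has the formal minus charge. C5 is bonded to C4, and C4 holds the trifluoromethyl group and a double bond to the methylene end, C7. The right side has no formal charges and a five-membered ring. Its atoms, going round, are C3, N9, C5, C4 and C7. C3-N9 is drawn triple on the left and double on the right. C4-C7 drops to a single bond. C5-C4 rises to a double bond.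

As drawn, from left to right, this step is a 1,5-electrocyclisation of a C-vinyl nitrile ylide.

The saddle point and the minima on both sides were optimised at B3LYP-D3(BJ)/def2-SVP, and each of the four other levels is a single point on those structures. That optimisation level is my reference. What does each other level do to the barrier? How high is the barrier at each level? And what is the reaction energy at each?

What follows is electronic energy at B3LYP-D3(BJ)/def2-SVP in the gas phase, with each barrier counted from the reactant at its lowest located minimum, wherever nothing else is named.

Shifts come first. Start with the level that keeps the reference functional and differs in basis set.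

With B3LYP-D3(BJ)/def2-SVP as the reference, B3LYP-D3(BJ)/def2-TZVP//B3LYP-D3(BJ)/def2-SVP gives a barrier, counted from the reactant at its lowest located minimum, that is 1.6 kcal/mol lower, in electronic energy in the gas phase.

Then come two levels that differ from the reference in functional and in basis set.

With B3LYP-D3(BJ)/def2-SVP as the reference, M06-2X/def2-TZVP//B3LYP-D3(BJ)/def2-SVP moves the barrier, counted from the reactant at its lowest located minimum, by no more than 0.7 kcal/mol, in electronic energy in the gas phase: the two values count as about the same.

With B3LYP-D3(BJ)/def2-SVP as the reference, ωB97X-D/def2-TZVP//B3LYP-D3(BJ)/def2-SVP gives a barrier, counted from the reactant at its lowest located minimum, that is 2.6 kcal/mol lower, in electronic energy in the gas phase.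

The remaining level keeps the reference basis set and differs in functional.

With B3LYP-D3(BJ)/def2-SVP as the reference, PBE0-D3(BJ)/def2-SVP//B3LYP-D3(BJ)/def2-SVP gives a barrier, counted from the reactant at its lowest located minimum, that is 1.2 kcal/mol lower, in electronic energy in the gas phase.

Now the barriers themselves, reference first, then the same order as the shifts. The step has a 13.2 kcal/mol barrier in electronic energy above the reactant at its lowest located minimum at B3LYP-D3(BJ)/def2-SVP in the gas phase. Next in my list comes an 11.6 kcal/mol barrier in electronic energy above the reactant at its lowest located minimum at B3LYP-D3(BJ)/def2-TZVP//B3LYP-D3(BJ)/def2-SVP in the gas phase. The calculation then gives a 12.5 kcal/mol barrier in electronic energy above the reactant at its lowest located minimum at M06-2X/def2-TZVP//B3LYP-D3(BJ)/def2-SVP in the gas phase. For the fourth entry I note a 10.6 kcal/mol barrier in electronic energy above the reactant at its lowest located minimum at ωB97X-D/def2-TZVP//B3LYP-D3(BJ)/def2-SVP in the gas phase. The list closes with a 12.0 kcal/mol barrier in electronic energy above the reactant at its lowest located minimum at PBE0-D3(BJ)/def2-SVP//B3LYP-D3(BJ)/def2-SVP in the gas phase.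

On to the product side, with the levels in that order again. The step carries a -41.7 kcal/mol reaction energy in electronic energy between the reactant and the product, each at its lowest located minimum at B3LYP-D3(BJ)/def2-SVP in the gas phase. Next stands a -42.0 kcal/mol reaction energy in electronic energy between the reactant and the product, each at its lowest located minimum at B3LYP-D3(BJ)/def2-TZVP//B3LYP-D3(BJ)/def2-SVP in the gas phase. The third entry is a -47.4 kcal/mol reaction energy in electronic energy between the reactant and the product, each at its lowest located minimum at M06-2X/def2-TZVP//B3LYP-D3(BJ)/def2-SVP in the gas phase. The fourth is a -50.9 kcal/mol reaction energy in electronic energy between the reactant and the product, each at its lowest located minimum at ωB97X-D/def2-TZVP//B3LYP-D3(BJ)/def2-SVP in the gas phase. My notes on this step close with a -48.6 kcal/mol reaction energy in electronic energy between the reactant and the product, each at its lowest located minimum at PBE0-D3(BJ)/def2-SVP//B3LYP-D3(BJ)/def2-SVP in the gas phase.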